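At the reactant end of the path lies the anion `[O:9]=[C:2]([N-:1][Cl:8])[C:7]1(c2ccc(Br)cc2)CCC1`. Its nitrogen N1 bears the formal negative charge and is bonded to the carbonyl carbon C2 and to the chlorine Cl8. C2 carries a double bond to O9 and a single bond to C7. C7 is a quaternary ring carbon: besides C2, it holds a para-bromophenyl group and two ring methylene carbons. The saturated ring of this anion has four members. The reaction as drawn is `Brc1ccc([C:7]2([C:2](=[O:9])[N-:1][Cl:8])CCC2)cc1>>Brc1ccc([C:7]2([N:1]=[C:2]=[O:9])CCC2)cc1.[Cl-:8]`. The step drawn here, read from left to right, is a Hofmann rearrangement of an N-haloamide anion to an isocyanate and a halide ion. Reading the two sides against each other, C7-N1 forms, C7-C2 breaks and N1-Cl8 breaks. Cl8 leaves as the chloride ion `[Cl-]`. C2-N1 rises to a double bond. In `[O:9]=[C:2]=[N:1][C:7]1(c2ccc(Br)cc2)CCC1`, C2 stands between two doubly bonded neighbours, N1 and O9. C7 trades a bond to carbon for a bond to nitrogen, and the aryl group and the ring stay on C7. What the drawings leave open is the energy of this change and the sequence of the bond changes.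

Unless the sentence names something else, read every energy as electronic energy at B3LYP-D3(BJ)/ma-def2-SVP (with p functions on hydrogen) in a conductor-like polarizable continuum model of water and every barrier as measured from the minimum at the reactant end of the path; the geometries were optimised in that medium too. Charges are IAO charges and bond orders are Wiberg bond orders in the IAO basis. The path runs in one stage. Along the climb, attention goes to Cl8 on N1 and to C7 with its partners C2 and N1: once 26% of the stretch of the path in which the bonds change lies behind, the electronic energy at B3LYP-D3(BJ)/ma-def2-SVP (with p functions on hydrogen) in a conductor-like polarizable continuum model of water has come to 12.5 kcal/mol above the minimum at the reactant end of the path; C7-N1 measures 2.24 Å (bond order 0.16), C7-C2 measures 1.73 Å (0.62), N1-Cl8 measures 2.32 Å (0.46).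

How high does the energy climb at its summit? The calculation gives a barrier of 13.0 kcal/mol above the minimum at the reactant end of the path, in electronic energy at B3LYP-D3(BJ)/ma-def2-SVP (with p functions on hydrogen) in a conductor-like polarizable continuum model of water. Beside it stands a barrier of 21.5 kcal/mol above the minimum at the reactant end of the path, in electronic energy at ωB97M-V/def2-TZVP//B3LYP-D3(BJ)/ma-def2-SVP (with p functions on hydrogen) in a conductor-like polarizable continuum model of water. Where on the stretch does that summit lie? The transition state is reached at 31% of the stretch of the path in which the bonds change. How far have the bond changes come at that point? Judged by how far the bond changes have come at the transition state, 41% on average (under 40% early, over 60% late), the transition state is central; the per cent of the stretch says where it lies on the way, which is another measure. How does N1-Cl8 stand against the two bonds at C7 there? N1-Cl8 is further along than C7-N1 at the transition state, and at the transition state, C7-C2 is less advanced than N1-Cl8. Do the bonds change together or one after the other? Along the path N1-Cl8 changes before C7-N1, and along the path C7-C2 changes before C7-N1. Bond by bond, N1-Cl8 is half changed at 26% of the stretch of the path in which the bonds change, C7-C2 is half changed at 36% of that stretch, and C7-N1 is half changed at 57% of that stretch.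

The descent from the transition state comes next. The bonds to read are now C7-N1 and C7-C2, with N1-Cl8 beside them: once 52% of the stretch of the path in which the bonds change lies behind, the electronic energy at B3LYP-D3(BJ)/ma-def2-SVP (with p functions on hydrogen) in a conductor-like polarizable continuum model of water has come to 3.5 kcal/mol above the minimum at the reactant end of the path; C7-N1 measures 2.03 Å (bond order 0.42), C7-C2 measures 2.02 Å (0.23), N1-Cl8 measures 2.65 Å (0.06). From the point at 52% of that stretch the energy has 49.3 kcal/mol yet to fall to the minimum at the product end of the path. The step as drawn has a reaction energy that comes to -45.8 kcal/mol between the minima at the two ends of the path, in electronic energy at B3LYP-D3(BJ)/ma-def2-SVP (with p functions on hydrogen) in a conductor-like polarizable continuum model of water. With the geometries unchanged, a better level, ωB97M-V/def2-TZVP, gives this step a reaction energy of -38.6 kcal/mol.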